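Look at the board, and take the reaction as it is drawn: `CC(=O)[C:1]#[N+:5][N-:4]C.C[CH:8]=[O:6]>>CC(=O)[C:1]1=[N:5][N:4](C)[C@@H:8](C)[O:6]1`. Which groups sit on the reacting atoms? On the left, an acetyl group sits on C1 and a methyl group on N4, the two ends of the chain C1, N5, N4; in the partner, C8 bears a methyl group and a hydrogen, and its double bond runs to O6. The step drawn here, read from left to right, is a 1,3-dipolar cycloaddition of a nitrile imine to a carbonyl group. What is each molecule, then? The nitrile imine `C[N-:4][N+:5]#[C:1]C(C)=O` carries two formal charges, plus on N5 and minus on N4, and has a triple bond between C1 and N5. Its partner `C[CH:8]=[O:6]` is acetaldehyde. On the right stands one molecule, `CC(=O)[C:1]1=[N:5][N:4](C)[C@@H:8](C)[O:6]1`. Its drawing carries no formal charge, and its ring has five members: C1, N5, N4, C8 and O6. Which bonds are new? C1-O6 forms, and N4-C8 forms. Which are gone? You find no pair of atoms parted in the drawing. C1-N5 is drawn triple on the left and double on the right, and O6-C8 drops to a single bond. C8 is a stereocentre in the product, drawn with one defined configuration. A reaction energy is the difference between the separate, relaxed molecules of the two sides; electronic energies in the gas phase are used throughout; both levels are run on one set of geometries, from B3LYP-D3(BJ)/def2-SVP. At B3LYP-D3(BJ)/def2-SVP this step's reaction energy is -52.2 kcal/mol; at B3LYP-D3(BJ)/def2-TZVP it is -45.7 kcal/mol: a shift of +6.5 kcal/mol. Among the 67 steps counted for this class, the median shift is +6.4 kcal/mol, with eight of ten between +5.2 kcal/mol and +7.9 kcal/mol; among those counted, this step lies inside that span. For a further step of this class, add 6.4 kcal/mol to the value at B3LYP-D3(BJ)/def2-SVP, and the result estimates that step's reaction energy at B3LYP-D3(BJ)/def2-TZVP; 1.5 kcal/mol is the margin (how far that span reaches from its median); the margin is on the shift between the two levels alone, not on how accurate either level is. Worked on this step, -52.2 kcal/mol plus 6.4 kcal/mol makes -45.8 kcal/mol, against -45.7 kcal/mol at B3LYP-D3(BJ)/def2-TZVP; the difference, 0.1 kcal/mol, is inside the margin. On the same geometries the more reliable ωB97M-V/def2-TZVP gives this step a reaction energy of -57.7 kcal/mol.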